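We begin with the bonds that have to be made and broken, and we put the whole reaction on the board to read them from: `O=[N+]([O-])c1ccc[nH:1][c:8]1=[O:2].[OH2:4]>>O=[N+]([O-])c1ccc[n:1][c:8]1[OH:2].[OH2:4]`. H1-N1 breaks and H1-O4 forms. O4-H4 breaks and O2-H4 forms. C8-O2, drawn double on the left, drops to a single bond on the right. The water molecule takes H1 from N1 and hands its own H4 to O2, and it leaves as a water molecule again, now holding H1 where it held H4. The nitro group stands on the ring carbon next to C8, and none of its bonds changes. The step drawn here, read from left to right, is a tautomerisation by a 1,3-proton shift over one relay molecule.

Now, what do we mean when we say "the barrier" of this step? How high is the saddle point, and from where do we count it? How does the number move when we keep the structures and change the level? And what does the medium do to it?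

We write one line at the top of the board: the setting, unless another is named: electronic energy, ωB97M-V/def2-TZVP//B3LYP-D3(BJ)/ma-def2-SVP (with p functions on hydrogen), a conductor-like polarizable continuum model of water; a barrier is measured from the separated molecules; the geometries were optimised in that medium too. On that footing, the calculation gives a barrier of 11.4 kcal/mol at ωB97M-V/def2-TZVP//B3LYP-D3(BJ)/ma-def2-SVP (with p functions on hydrogen) in a conductor-like polarizable continuum model of water, in electronic energy, above the separated molecules.

Let us look at the starting point. The two molecules can meet in a complex on the way to the saddle point, and that complex is a zero of its own. For that zero, our board carries a barrier of 16.6 kcal/mol at ωB97M-V/def2-TZVP//B3LYP-D3(BJ)/ma-def2-SVP (with p functions on hydrogen) in a conductor-like polarizable continuum model of water, in electronic energy, above the complex of the two partners. How far apart do the two zeros lie? Looking at the gap itself, counted from the complex of the two partners the barrier in electronic energy at B3LYP-D3(BJ)/ma-def2-SVP (with p functions on hydrogen) in a conductor-like polarizable continuum model of water is 5.4 kcal/mol higher than counted from the separated molecules. One caution: in a basis of this size each partner borrows the other's basis functions once the two are close, which lowers the complex and the transition state by a few kcal/mol against the separated molecules (basis-set superposition).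

Now we leave the structures alone and change only the level of theory. Side by side, the barrier in electronic energy above the separated molecules in a conductor-like polarizable continuum model of water, always with the saddle point and the minima on both sides as optimised at B3LYP-D3(BJ)/ma-def2-SVP (with p functions on hydrogen), comes to 10.0 kcal/mol at B3LYP-D3(BJ)/ma-def2-SVP (with p functions on hydrogen), 8.6 kcal/mol at PBE0-D3(BJ)/def2-TZVP, 13.4 kcal/mol at ωB97X-D/def2-TZVP and 11.4 kcal/mol at ωB97M-V/def2-TZVP.

What does the medium do to the barrier? We take the three media one at a time. Going from the gas phase to a conductor-like polarizable continuum model of dichloromethane at B3LYP-D3(BJ)/ma-def2-SVP (with p functions on hydrogen), both on the geometries optimised in a conductor-like polarizable continuum model of water, in electronic energy, raises the barrier, counted from the separated molecules, by 7.9 kcal/mol. Next, going from the gas phase to a conductor-like polarizable continuum model of acetonitrile at B3LYP-D3(BJ)/ma-def2-SVP (with p functions on hydrogen), both on the geometries optimised in a conductor-like polarizable continuum model of water, in electronic energy, raises the barrier, counted from the separated molecules, by 8.9 kcal/mol. And finally, going from the gas phase to a conductor-like polarizable continuum model of water at B3LYP-D3(BJ)/ma-def2-SVP (with p functions on hydrogen), both on the geometries optimised in a conductor-like polarizable continuum model of water, in electronic energy, raises the barrier, counted from the separated molecules, by 9.1 kcal/mol.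

Where does the step leave us, with `O=[N+]([O-])c1cccnc1O` and a water molecule on the right of the board? The path closes with a reaction energy of 6.6 kcal/mol at B3LYP-D3(BJ)/ma-def2-SVP (with p functions on hydrogen) in a conductor-like polarizable continuum model of water, in electronic energy, between the minima at the two ends of the path. The step also has a reaction energy of 4.4 kcal/mol at ωB97M-V/def2-TZVP//B3LYP-D3(BJ)/ma-def2-SVP (with p functions on hydrogen) in a conductor-like polarizable continuum model of water, in electronic energy, between the minima at the two ends of the path.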